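Let us begin with what stands on the board. The hydrogen member is drawn as `[CH:6]#[N+:5][S-:9].C[C:7](c1cccs1)=[O:8]>>C[C@:7]1(c2cccs2)[S:9][N:5]=[CH:6][O:8]1`, and the methyl member starts from `C[C:6]#[N+:5][S-:9]` and the same ketone, `C[C:7](c1cccs1)=[O:8]`. The ketone is identical in the two reactions: C7 carries a methyl group and a thiophene ring, and O8 is its carbonyl oxygen. The other partner is a chain of three atoms, with a formal positive charge on N5 and a formal negative charge on S9. At the open end of this chain, C6 bears a hydrogen in one member and a methyl group in the other. That is the whole change, and it sits directly on a reacting atom. C6-O8 forms, S9-C7 forms in the same step, C6-N5 drops to a double bond, and O8-C7 drops to a single bond. Each product holds a new five-membered ring.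

So we have two questions on the board. What does the group on C6 do to the barrier? And does its effect reach only the new bond at C6, or S9-C7 as well, with S9 two bonds away from C6?

Energies are given in electronic energy at ωB97M-V/def2-TZVP//B3LYP-D3(BJ)/def2-SVP in the gas phase and a barrier is counted from the separated molecules, unless something else is named. In the calculation, going from the hydrogen member to the methyl member lowers the barrier in electronic energy above the separated molecules at ωB97M-V/def2-TZVP//B3LYP-D3(BJ)/def2-SVP in the gas phase by 1.9 kcal/mol, from 10.0 kcal/mol to 8.1 kcal/mol.

Now we look at the two transition states. The bond orders are of Wiberg's kind, in the IAO basis and the charges are IAO charges, at B3LYP-D3(BJ)/def2-SVP. As for their place on the path, the transition state is early in both members.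

We take C6-O8 to begin with, the bond at the atom that carries the change. The hydrogen member has 1.87 Å for C6-O8 and 2.80 Å for S9-C7 at the transition state of the hydrogen member, and the methyl member has 1.89 Å for C6-O8 and 2.65 Å for S9-C7 at the transition state of the methyl member. Setting the pair side by side, the two members are about the same in the C6-O8 distance, the charge on S9 and the charge on C7, all at the transition state.

Now we turn to S9-C7, at the other end of the chain. Here S9-C7 at the transition state of the hydrogen member, 2.80 Å, is longer than that bond at the transition state of the methyl member, 2.65 Å. How do the two new bonds stand relative to each other in the methyl member? C6-O8 and S9-C7 are about equally far along at the transition state of the methyl member.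

Next come the two atoms joined by C6-O8. The charge on C6 at the transition state of the hydrogen member, 0.07 e, is more negative than that at the transition state of the methyl member, 0.25 e. On the oxygen, the charge on O8 at the transition state of the hydrogen member, -0.41 e, is more positive than that at the transition state of the methyl member, -0.44 e.

Where does each step end? The reaction energy in electronic energy between the separate, relaxed molecules of the two sides at ωB97M-V/def2-TZVP//B3LYP-D3(BJ)/def2-SVP in the gas phase for the methyl member, -33.7 kcal/mol, is higher than that for the hydrogen member, -35.0 kcal/mol.

One further pair of barriers belongs on the board. The barrier in electronic energy above the separated molecules at B3LYP-D3(BJ)/def2-SVP in the gas phase for the hydrogen member, 5.4 kcal/mol, is higher than that for the methyl member, 4.1 kcal/mol.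

Does the barrier go along with the S9-C7 distance at the transition state?

In this pair the lower barrier in electronic energy above the separated molecules at ωB97M-V/def2-TZVP//B3LYP-D3(BJ)/def2-SVP in the gas phase goes with the shorter S9-C7 distance at the transition state.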